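Start with the two molecules as drawn. The ketene `O=[C:1]=[CH:5]Br` carries a bromine and a hydrogen on C5, and C1 is its central carbon, bonded to C5 and to the carbonyl oxygen. The aldehyde `N#Cc1cccc([CH:4]=[O:9])c1` carries a hydrogen and an aryl ring on C4, which is double-bonded to O9. That ring has a cyano group meta to C4. Drawn as one reaction, the two molecules give a lactone: `O=[C:1]=[CH:5]Br.N#Cc1cccc([CH:4]=[O:9])c1>>N#Cc1cccc([C@@H:4]2[C@H:5](Br)[C:1](=O)[O:9]2)c1`.

Which bonds change? Two bonds form, C5-C4 and C1-O9. C5-C1 drops to a single bond, and C4-O9 drops to a single bond as well. The list is the same on both paths. Each product is a lactone with a four-membered ring.

Where do the paths part, then? The cis lactone path ends in `N#Cc1cccc([C@H:4]2[O:9][C:1](=O)[C@H:5]2Br)c1` and the trans lactone path ends in `N#Cc1cccc([C@H:4]2[O:9][C:1](=O)[C@@H:5]2Br)c1`. The two drawings differ in the configuration at C5 alone.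

What should separate the two paths? The forecaster pictured the bromine and the aryl ring on the same face in the cis lactone and on opposite faces in the trans lactone. The forecaster reasoned that the aldehyde oxygen would attack C1 first and that C5-C4 would close late. It reasoned that this approach would put the ketene substituent cis to the aldehyde group more often than simple size arguments would suggest. The forecaster judged that bromine would carry a mild penalty on the cis lactone path. The forecaster thought that a weak attraction between the aryl ring and the bromine could help that path. The forecaster expected that the two barriers would be close, with the cis lactone path the lower of them.

What follows is electronic energy at ωB97M-V/def2-TZVP on geometries from B3LYP-D3(BJ)/def2-SVP in the gas phase wherever nothing else is named, with each barrier counted from the separated molecules. As to the order of the two barriers, the blind forecast that the cis lactone path would have the lower barrier does not hold: the barrier in electronic energy above the separated molecules at ωB97M-V/def2-TZVP//B3LYP-D3(BJ)/def2-SVP in the gas phase on the cis lactone path, 20.4 kcal/mol, is higher than that on the trans lactone path, 18.6 kcal/mol. The blind forecast of 0.8 kcal/mol for the gap by which the cis lactone path would lie below the other, both barriers taken in electronic energy above the separated molecules at ωB97M-V/def2-TZVP//B3LYP-D3(BJ)/def2-SVP in the gas phase, came out 2.6 kcal/mol too large.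

In the calculation, the barrier in electronic energy above the separated molecules at ωB97M-V/def2-TZVP//B3LYP-D3(BJ)/def2-SVP in the gas phase of the trans lactone path lies 1.8 kcal/mol below that of the cis lactone path, and the trans lactone path is favoured over the cis lactone path, of the paths computed. A second pair of barriers stands beside these: the barrier in electronic energy above the separated molecules at B3LYP-D3(BJ)/def2-SVP in the gas phase on the trans lactone path, 11.9 kcal/mol, is lower than that on the cis lactone path, 14.5 kcal/mol.

What of the two lactones themselves? The reaction energy in electronic energy between the separate, relaxed molecules of the two sides at ωB97M-V/def2-TZVP//B3LYP-D3(BJ)/def2-SVP in the gas phase on the cis lactone path, -33.2 kcal/mol, and that on the trans lactone path, -33.3 kcal/mol, are about the same.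

The transition states come next. The bond orders are of Wiberg's kind, in the IAO basis and the charges are IAO charges, at B3LYP-D3(BJ)/def2-SVP.

How far have the new bonds come? One optimised saddle point has 2.44 Å for C5-C4 and 1.71 Å for C1-O9 at the transition state of the cis lactone path. At the transition state of the cis lactone path, C5-C4 is less advanced than C1-O9. The other has 2.54 Å for C5-C4 and 1.63 Å for C1-O9 at the transition state of the trans lactone path. At the transition state of the trans lactone path, C1-O9 is further along than C5-C4. Bond by bond across the pair, C5-C4 at the transition state of the cis lactone path, 2.44 Å, is shorter than that bond at the transition state of the trans lactone path, 2.54 Å, and C1-O9 at the transition state of the trans lactone path, 1.63 Å, is shorter than that bond at the transition state of the cis lactone path, 1.71 Å. Along the reaction coordinate, the transition state is early in both paths.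

How are the charges spread over the four ring atoms? Start at C1: the charge on C1 at the transition state of the cis lactone path, 0.44 e, and that at the transition state of the trans lactone path, 0.44 e, are about the same. C5, the carbon that carries the bromine, comes next: the charge on C5 at the transition state of the cis lactone path, -0.37 e, is more positive than that at the transition state of the trans lactone path, -0.40 e. At the aldehyde carbon, the charge on C4 at the transition state of the cis lactone path, 0.21 e, is more positive than that at the transition state of the trans lactone path, 0.18 e. The aldehyde oxygen remains: the charge on O9 at the transition state of the cis lactone path, -0.38 e, is more negative than that at the transition state of the trans lactone path, -0.32 e.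

Does the charge on O9 at the transition state go along with the barrier in this pair?

In this pair the lower barrier in electronic energy above the separated molecules at ωB97M-V/def2-TZVP//B3LYP-D3(BJ)/def2-SVP in the gas phase goes with the less negative charge on O9 at the transition state.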